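`O=C(C(F)(F)F)[C@@H:6]1[CH2:4][C:7](=O)[O:3]1>>O=[C:7]=[O:3].O=C(C(F)(F)F)[CH:6]=[CH2:4]`

`O=[C:7]1[CH2:4][C@H:6](c2ccncc2)[O:3]1>>O=[C:7]=[O:3].c1cc([CH:6]=[CH2:4])ccn1`

The two reactions drawn here belong to one class: read from left to right, each is a loss of carbon dioxide from a beta-lactone ([2+2] cycloreversion to an alkene).

The single change between the two structures is the group on C6. The trifluoroacetyl member carries a trifluoroacetyl group there, a ketone carbonyl whose carbon also bears a trifluoromethyl group; the 4-pyridyl member carries a pyridine ring, joined through the ring carbon opposite its nitrogen. The rest of the drawing is common to both. Each reactant is a four-membered lactone ring made up of O3, C7, C4 and C6. C7 is the ester carbonyl carbon, C4 is a methylene group, C6 bears one hydrogen besides the varied group, and O3 links C7 to C6. In both members two ring bonds break, C4-C7 and C6-O3, and these stand opposite each other in the ring. The other two ring bonds, C4-C6 and O3-C7, each rise to a double bond. C7, O3 and the carbonyl oxygen on C7 make up carbon dioxide, the product common to both members. The varied group stands directly on C6, an atom that loses a bond, and it stays on that atom in the alkene. The trifluoroacetyl member gives `C=CC(=O)C(F)(F)F`, and the 4-pyridyl member gives `C=Cc1ccncc1`.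

No structure is optimised anew for the other kind of energy: geometries and harmonic frequencies are those of B3LYP-D3(BJ)/def2-SVP; the barriers are told at B3LYP-D3(BJ)/def2-SVP, in the gas phase, all of them; both members' barriers are counted from the reactant at its lowest located minimum; a gap is called only where it is larger than 1.0 kcal/mol; 298.15 K and 1 atm, ideal gas, are the conditions of the free energies. In electronic energy one finds a barrier of 39.3 kcal/mol for the trifluoroacetyl member and of 35.2 kcal/mol for the 4-pyridyl member: the 4-pyridyl member has the lower one, by 4.1 kcal/mol. For the trifluoroacetyl member the barrier in free energy is 36.3 kcal/mol, for the 4-pyridyl member it is 32.1 kcal/mol, a gap of 4.2 kcal/mol with the 4-pyridyl member as the lower. The change from electronic energy to free energy moves the trifluoroacetyl member's barrier by -3.0 kcal/mol and the 4-pyridyl member's by -3.1 kcal/mol; the gap between the two, counted as the 4-pyridyl member's barrier less the trifluoroacetyl member's, changes from -4.1 kcal/mol to -4.2 kcal/mol, by 0.1 kcal/mol. Among 196 counted pairs that 106 reactions of the class form, by size, the median move is 3.1 kcal/mol for a barrier and 0.3 kcal/mol for a gap, and eight gaps of ten move by 0.7 kcal/mol or less; where the gap is called in electronic energy, in 151 pairs, the order holds in free energy in 142, turns in none and is too close to call in 9; this pair is among those counted. If a further pair of this class is in question, the gap in free energy is usually found within 0.7 kcal/mol of the gap in electronic energy; the barriers themselves move at least twice as far: 3.1 kcal/mol in the median against 0.3 kcal/mol; these numbers leave aside how near the harmonic treatment comes to the truth. With 0.1 kcal/mol, the move of this pair's gap lies within the 0.7 kcal/mol that eight of ten keep; the pair's order holds: the 4-pyridyl member has the lower barrier in electronic energy and in free energy.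

How often such an estimate holds was counted on some computed cases of the class; for further cases it may hold less often.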